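`N=[C:4]=[CH:9][N:2]=[O:6]`

The single change sits on C9: in `N=C=CN=O` this carbon carries a hydrogen, in `CC(=C=N)N=O` a methyl group. Everything else in the two chains is alike, and both close to a ring of four atoms, `[H]/N=C1/C=NO1` and `[H]/N=C1\ON=C1C`.

Where does the varied group stand relative to the atoms that react? The labelled reaction of the hydrogen member is `N=[C:4]=[CH:9][N:2]=[O:6]>>[H]/N=[C:4]1\[O:6][N:2]=[CH:9]1`. The one new bond is C4-O6, which forms between the central carbon of the cumulated unit and the oxygen at the end of the nitroso group. C9 is bonded to C4 on one side and to N2 on the other. It takes no part in the new bond itself, yet both bonds that it holds within the chain are redrawn: C9-C4 drops to a single bond, and C9-N2 rises to a double bond. N2-O6 drops to a single bond as the oxygen is tied to C4. The reacting atoms C4, C9, N2 and O6 form a ring of four atoms at the transition state.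

Three things are open. What does the methyl group on C9 do to the barrier? Does it move the point at which C4-O6 closes? Does it change where the step ends?

The barrier is the first of these, and it needs a convention: unless something else is named, an energy here is an electronic energy at ωB97M-V/def2-TZVP on geometries from B3LYP-D3(BJ)/def2-SVP in the gas phase, and a barrier is counted from the minimum at the reactant end of the path. In the calculation, from the hydrogen member to the methyl member the barrier in electronic energy above the minimum at the reactant end of the path at ωB97M-V/def2-TZVP//B3LYP-D3(BJ)/def2-SVP in the gas phase goes down by 1.4 kcal/mol, from 13.6 kcal/mol to 12.2 kcal/mol.

The next question is about the transition state, and here bond orders are Wiberg bond orders in the IAO basis, at B3LYP-D3(BJ)/def2-SVP. How far apart are C4 and O6 there, and how much of the change has this bond made? On these points the two members are about the same in the C4-O6 distance and the share of its change in bond order that C4-O6 has made, all at the transition state. As for the place of the saddle point on the path, the transition state is early in both members.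

Where does each ring closure end? For the two products the computed result is that the reaction energy in electronic energy between the minima at the two ends of the path at ωB97M-V/def2-TZVP//B3LYP-D3(BJ)/def2-SVP in the gas phase for the methyl member, -19.3 kcal/mol, is lower than that for the hydrogen member, -13.1 kcal/mol.

One question remains: what do the barriers look like at the level of the geometries themselves? There the hydrogen member has a 12.6 kcal/mol barrier in electronic energy above the minimum at the reactant end of the path at B3LYP-D3(BJ)/def2-SVP in the gas phase for the hydrogen member. The methyl member has an 11.4 kcal/mol barrier in electronic energy above the minimum at the reactant end of the path at B3LYP-D3(BJ)/def2-SVP in the gas phase for the methyl member.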